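`CCC[CH:3]=[O+:7][BH-:6](C)C`

In the reaction as drawn, a propyl chain sits on C3 and two methyl groups sit on B6: `CCC[CH:3]=[O+:7][BH-:6](C)C>>CCC[CH2:3][O:7][B:6](C)C`.

The step drawn here, read from left to right, is a hydride shift from boron to carbon in the Lewis adduct of a borane and a carbonyl compound.

The molecule on the left is butanal with its oxygen, O7, bonded to the boron of dimethylborane. C3 is the carbonyl carbon, joined to O7 by a double bond, and it carries one hydrogen of its own. H6 sits on B6. The drawing puts a formal positive charge on O7 and a formal negative charge on B6. The molecule on the right is a neutral compound, butoxydimethylborane, and neither O7 nor B6 carries a formal charge there. One bond is new on the product side, H6-C3, and one bond is gone, B6-H6. C3-O7 drops to a single bond. C3 is now a methylene carbon at the end of the butyl chain, with the former H6 as one of its two hydrogens. B6 has three bonds as drawn.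

Both reaction energies are differences between the reactant and the product, each at its lowest located minimum, product side less reactant side; a single level serves throughout, B3LYP-D3(BJ)/def2-SVP in the gas phase, for geometries and harmonic frequencies too; in this class one molecule becomes another; 298.15 K, every species an ideal gas at 1 atm.

In electronic energy the reaction energy is -45.0 kcal/mol, in free energy -42.0 kcal/mol: this step's correction comes to +3.0 kcal/mol.

The entropy term alone comes to +0.9 kcal/mol: as many molecules leave as entered, and what changes is mostly vibration; beside the entropy term stands +2.1 kcal/mol of zero-point energy and thermal enthalpy.

Taking every class together, over 14,077 computed steps in which one molecule becomes another, none larger than 26 non-hydrogen atoms, the corrections centre on a median of 0.0 kcal/mol, with four in five between -1.7 kcal/mol and +2.8 kcal/mol; where no class is known, nothing is added to the electronic reaction energy; keep a margin of 2.8 kcal/mol.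

The 253 steps counted for this class have their median correction at +2.8 kcal/mol, and four in five of the corrections lie between +1.7 kcal/mol and +3.7 kcal/mol; the step told here stands inside that range.

On a further step of the class the estimate of the reaction energy in free energy is its electronic reaction energy plus 2.8 kcal/mol, give or take 1.1 kcal/mol, as far as that range reaches from the median; both margins are on the correction between the two kinds of energy, neither on the level's own error.

This step by the coarser rule: -45.0 kcal/mol unchanged, against -42.0 kcal/mol from the calculation, a gap of 3.0 kcal/mol, outside that rule's margin of 2.8 kcal/mol.

The class's rule yields -45.0 kcal/mol plus 2.8 kcal/mol, that is -42.2 kcal/mol, and leaves 0.2 kcal/mol to the computed -42.0 kcal/mol: inside the class's margin of 1.1 kcal/mol; on this step the class's rule is the closer of the two.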